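Let us put the two partners on the board and read what sits where. The first is `O/[CH:3]=[CH:4]\[CH3:7]`: a hydroxyl group on C3, a double bond drawn from C3 to C4, and a methyl carbon C7 on C4 that carries H7. The second is `N[C:8]1=[CH:6]C1`: a three-membered ring with a double bond drawn from C8 to C6, an amino group on C8, and only a hydrogen on C6. The product is `N[CH:8]1C[CH:6]1[CH:3](O)[CH:4]=[CH2:7]`.

Now we tick off the bonds. C6-C3 forms and joins the two molecules. C8-H7 forms, and C7-H7 breaks, so the hydrogen moves from the methyl carbon to the ring carbon that bears nitrogen. C7-C4 rises to a double bond, C3-C4 drops to a single bond, and C8-C6 drops to a single bond. Going round C3, C4, C7, H7, C8 and C6, the reacting atoms close a ring of six.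

What would one say from the drawing alone? The forecaster reasoned that turning the ring double bond into a single bond should release much energy, so the transition state would come early. It reasoned that the polarization by the hydroxyl and amino groups, along with that release, should pull the barrier below that of an ordinary reaction of this type. The forecaster pictured H7 still closer to C7 at the saddle point, so that the stretching of C7-H7 would register before C8-H7 firms up. It expected carbon-carbon bond making and hydrogen shift to be coupled in one passage, with no intermediate.

Before we walk the path, two conventions: the level is B3LYP-D3(BJ)/def2-SVP in the gas phase and the energies are given in electronic energy, unless something else is named; a barrier is counted from the complex of the two partners. Also, charges are IAO charges and bond orders are Wiberg bond orders in the IAO basis.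

We start at the reactant end and look at where H7 sits and how close C6 has come to C3: 1% into the stretch of the path in which the bonds change, the electronic energy at B3LYP-D3(BJ)/def2-SVP in the gas phase stands at 19.8 kcal/mol above the complex of the two partners; C8-H7 is 2.06 Å long (bond order 0.04), C6-C3 is 2.45 Å long (0.07), C7-H7 is 1.11 Å long (0.91).

Next we ask how high the path goes. The calculation gives a 34.6 kcal/mol barrier in electronic energy above the complex of the two partners at B3LYP-D3(BJ)/def2-SVP in the gas phase. On the same geometries the calculation gives a 38.3 kcal/mol barrier in electronic energy above the complex of the two partners at ωB97M-V/def2-TZVP//B3LYP-D3(BJ)/def2-SVP in the gas phase. On the height: the blind forecast of 18.0 kcal/mol for the barrier in electronic energy above the complex of the two partners at B3LYP-D3(BJ)/def2-SVP in the gas phase came out 16.6 kcal/mol too low.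

Where on the path does that summit stand? In the calculation, the transition state lies at 44% of the stretch of the path in which the bonds change. On the position: the blind forecast that the transition state would be early holds: judged by how far the bond changes have come, the transition state is early.

Then the sequence of the hydrogen's two bonds. On that point, the forecast that C7-H7 would change before C8-H7 along the path stays open: the calculation does not settle it.

Now we go to the product end and look at the same three bonds again, with H7 at its new carbon: 99% into the stretch of the path in which the bonds change, the electronic energy at B3LYP-D3(BJ)/def2-SVP in the gas phase stands at -7.7 kcal/mol above the complex of the two partners; C8-H7 is 1.09 Å long (bond order 0.88), C6-C3 is 1.63 Å long (0.92), C7-H7 is 1.91 Å long (0.05).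

What remains is the shape of the whole passage: the blind forecast that the path would run in one stage holds: the path runs in one stage.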